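What barrier and what transition state belong to the step `C[C@:2]1([CH:4]=O)[CH:5]=[CH:7][CH:1]=[C:3]1c1ccncc1>>C[C:2]1=[C:3](c2ccncc2)[CH:1]=[CH:7][C@@H:5]1[CH:4]=O`?

The forecaster pictured the carbonyl carbon C4 bridged over the ring edge between C2 and C5. In the drawing the five-membered carbon ring holds C2, C5, C7, C1 and C3. C2 bears the methyl group and the formyl carbon C4, C3 bears the pyridyl ring, and C5-C7 and C1-C3 are the ring double bonds. On going to the product, C4-C5 forms and C4-C2 breaks. C2-C3 rises to a double bond and C7-C1 rises to a double bond, while C5-C7 drops to a single bond and C1-C3 drops to a single bond. The step drawn here, read from left to right, is a [1,5]-sigmatropic shift of an acyl group around a cyclopentadiene ring.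

The forecaster reasoned that the empty carbon-oxygen antibonding orbital could accept density from the occupied ring orbitals. That should stabilise the delocalised transition state beyond anything a plain alkyl migrant would get. The forecaster concluded that the shift should be easy, and it guessed its barrier on that footing. The forecaster expected the pyridyl group on C3 to have a mild electronic effect on the forming bond. The forecaster expected the two ends of the step to lie close in energy, so the transition state should stand roughly midway. Both C4-C2 and C4-C5 should be long and partial there. The forecaster reasoned that the more substituted C2 should keep the shorter of these two bonds.

The calculation locates the saddle point of this shift with a single imaginary frequency of 465i cm-1. The new bond is settled at a C4-C5 distance of 1.53 Å at the product end of the path. The saddle point has a C4-C5 distance of 1.85 Å at the transition state. The forecast of 2.25 Å for C4-C5 came out 0.40 Å too long. The old bond starts from a C4-C2 distance of 1.55 Å at the reactant end of the path. At the saddle point this bond comes to a C4-C2 distance of 1.86 Å at the transition state. The forecast of 2.15 Å for C4-C2 came out 0.29 Å too long.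

The charges are IAO charges and the bond orders are of Wiberg's kind, in the IAO basis, at B3LYP-D3(BJ)/def2-SVP. The two bonds of the migrating carbon carry a bond order of 0.47 for C4-C5 at the transition state and a bond order of 0.44 for C4-C2. One pair of ring bonds shows a bond order of 1.24 for C2-C3 and a bond order of 1.46 for C7-C1. The other pair shows a bond order of 1.30 for C5-C7 and a bond order of 1.37 for C1-C3. C4-C5 stands at 48% of its change in bond order, and C4-C2 stands at 53% of its change in bond order. The two forming and breaking bonds have made 51% of their change in bond order on average. On the position of the saddle point, the blind forecast that the transition state would be central holds: the saddle point is central. C4-C5 at the transition state, 1.85 Å, and C4-C2, 1.86 Å, are about the same. In the motion across the saddle, of the stretching of the two forming and breaking bonds in the imaginary mode, C4-C5 makes up 52%. The migrating carbon carries 0.27 e on C4 at the reactant end of the path and 0.26 e on C4 at the transition state.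

Now the energies. Barriers are counted from the minimum at the reactant end of the path; unless something else is named they are given in electronic energy with zero-point energy, in the gas phase, at ωB97M-V/def2-TZVP//B3LYP-D3(BJ)/def2-SVP. The energy balance of the step is a reaction energy in electronic energy with zero-point energy between the minima at the two ends of the path at ωB97M-V/def2-TZVP//B3LYP-D3(BJ)/def2-SVP in the gas phase that comes to 0.1 kcal/mol. For acetonitrile, going from the gas phase to the SMD (solvation model based on density) continuum model of acetonitrile at B3LYP-D3(BJ)/def2-SVP, in electronic energy, moves the barrier, counted from the reactant at its lowest located minimum, by 0.1 kcal/mol, which counts as about the same. For toluene, going from the gas phase to the SMD (solvation model based on density) continuum model of toluene at B3LYP-D3(BJ)/def2-SVP, in electronic energy, moves the barrier, counted from the reactant at its lowest located minimum, by 0.2 kcal/mol, which counts as about the same. For the climb itself, keeping the structures of the saddle point and of the minima on both sides as B3LYP-D3(BJ)/def2-SVP gave them, the barrier in electronic energy with zero-point energy above the minimum at the reactant end of the path in the gas phase is 14.2 kcal/mol at B3LYP-D3(BJ)/def2-SVP, 13.2 kcal/mol at M06-2X/6-311+G(d,p), 11.5 kcal/mol at PBE0-D3(BJ)/def2-SVP, 14.2 kcal/mol at ωB97X-D/6-311+G(d,p) and 14.3 kcal/mol at ωB97M-V/def2-TZVP. The blind forecast of 20.0 kcal/mol for the barrier in electronic energy with zero-point energy above the minimum at the reactant end of the path at ωB97M-V/def2-TZVP//B3LYP-D3(BJ)/def2-SVP in the gas phase came out 5.7 kcal/mol too high.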